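On seeing `[H]/[N:2]=[C:9](N)/[CH:7]=N/[H]` turn into `N=[C:7]=[C:9](N)[NH2:2]`, the forecaster thought of a hydrogen that has to move within one molecule, from a carbon to a nitrogen that is not its neighbour. As drawn, H7 sits on C7, C7 is joined to C9, and C9 carries N2 by a double bond. In the step C7-H7 breaks, N2-H7 forms, C7-C9 rises to a double bond, and C9-N2 drops to a single bond. The labelled reaction is `[H]/N=[CH:7]/[C:9](N)=[N:2]/[H]>>N=[C:7]=[C:9](N)[NH2:2]`.

The forecaster reasoned that C7, C9, N2 and H7 would have to close a tight ring on the way. It reasoned that the hydrogen would travel around the outside of that ring, and that the orbitals it leaves and enters would be poorly lined up for the hand-over. A shift of this sort should therefore cost a great deal of energy, in the forecaster's view. The forecaster thought that the conjugation between the two ends of the starting material would have to be given up as well. The forecaster judged that the nitrogen as a taker of the proton would trim the cost only slightly. The forecaster also expected the cumulated product to lie above the starting material in energy. From that it inferred that the transition state should come beyond the midpoint of the path. The bond from carbon to hydrogen should then be considerably stretched, and the new bond from nitrogen to hydrogen should be close to finished.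

Now to the optimised geometry. The hydrogen starts with a C7-H7 distance of 1.10 Å at the reactant end of the path. At the saddle point the calculation finds a C7-H7 distance of 1.60 Å at the transition state. On that breaking bond, the forecast of 1.40 Å for C7-H7 was 0.20 Å too short. The other side of the hand-over has an N2-H7 distance of 1.25 Å, on its way to an N2-H7 distance of 1.02 Å at the product end of the path. The blind forecast of 1.30 Å for N2-H7 at the transition state was 0.05 Å too long, which counts as a hit.

How high is the climb? A word on conventions comes ahead of the energy: what follows is electronic energy at ωB97M-V/def2-TZVP on geometries from B3LYP-D3(BJ)/def2-SVP in the gas phase wherever nothing else is named, with each barrier counted from the minimum at the reactant end of the path. The hydrogen shift comes out with a 57.5 kcal/mol barrier in electronic energy above the minimum at the reactant end of the path at ωB97M-V/def2-TZVP//B3LYP-D3(BJ)/def2-SVP in the gas phase. Set against this number, the blind forecast of 68.0 kcal/mol for the barrier in electronic energy above the minimum at the reactant end of the path at ωB97M-V/def2-TZVP//B3LYP-D3(BJ)/def2-SVP in the gas phase was 10.5 kcal/mol too high.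

What remains is where on the path the saddle point lies, and bond orders are the tool for it: by bond order is meant the Wiberg bond order in the IAO basis, by charge the IAO charge, at B3LYP-D3(BJ)/def2-SVP. The saddle point shows a C7-H7 bond order of 0.40 at the transition state and an N2-H7 bond order of 0.48. In terms of progress, C7-H7 has covered 60% of the way to its product bond order, and N2-H7 has covered 56% of the way to its product bond order. The two forming and breaking bonds have made 58% of their change in bond order on average. Regarding the place of the saddle point, the blind forecast that the transition state would be late does not hold: the transition state is central.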